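First the bonds that form and break, in the step itself: `CC1=CC(=O)[C@@]2(O[C@@H]2[C:4](C)=[O:1])C(=O)N1.[FeH2:3]<-1<-2(<-[P](c3ccccc3)(CC[NH:8]2CC[P:2]1(c1ccccc1)c1ccccc1)c1ccccc1)<-[C-]#[O+]>>CC1=CC(=O)[C@@]2(O[C@@H]2[C@H:4](C)[O-:1])C(=O)N1.[FeH+:3]<-1<-2(<-[C-]#[O+])<-[P:2](c3ccccc3)(c3ccccc3)CC[NH:8]2CC[P]1(c1ccccc1)c1ccccc1`

As drawn, C4-H3a forms while Fe3-H3a breaks. What happens here is the shift of a hydride from a pincer complex of iron to a carbonyl group, as far as the ion pair. At the start Fe3 bears carbon monoxide and an amine pincer with two diphenylphosphino arms, and H3a and H3b both sit on it as hydrides. The partner is a ketone: C4 holds O1, a methyl group and an epoxide carbon, and that epoxide shares a carbon with a six-membered lactam ring. At the start the two molecules lie together as a single complex. The origin of both energies and geometries is a neural network potential, OrbMol v2. All three points were treated with paired spins, as a singlet.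

The forecaster was given the structures, the type of step, the method and a remark on the start, but no number. The forecaster reasoned that H3a, sitting opposite either H3b or the carbon monoxide depending on the isomer, was pushed out by that partner, and that the electron-rich phosphine arms made it quite hydridic. It judged that the carbon monoxide took back some density while the metal stayed a good donor. It reasoned that the epoxide oxygen beside C4 and the ring system withdrew electrons, which activated the ketone beyond a simple one. It expected H8 to hydrogen-bond to O1 from the start, orienting the carbonyl for an outer-sphere approach and stabilising the growing negative charge. It weighed the cost of charge separation in the gas phase against a tight pair, with the alkoxide held by H8 near the positively charged iron, whose vacant site also attracted it, and it expected a mildly uphill step. It judged the barrier modest, as little reorganisation was needed beyond moving the hydride, while the pre-organised start cost some of the hydrogen-bond gain. For a slightly uphill step it expected a somewhat late saddle point, with H3a stretching away from Fe3 as C4 closed in.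

Now the results. At the transition state C4-H3a stands at 1.57 Å, and Fe3-H3a is 1.64 Å in the transition state. For C4-H3a in the transition state the guess came to 1.60 Å, 0.03 Å too long, and the guess of 1.64 Å for Fe3-H3a in the transition state met the computed value. At the transition state O1···H8 measures 1.82 Å, and N8-H8 is 1.03 Å at the saddle. At the transition state O1-C4 measures 1.26 Å. Fe3-H3b is 1.54 Å at the transition state, and Fe3-P2 is 2.20 Å at the saddle. Fe3-N8 is 2.07 Å at the saddle point. No bond lengths are given for the start and the end, as too few were checked.

And the finish of the step? It is not drawn, but at the end H3a is still held by Fe3 as well. What happens to H8? H8 stays on N8, and at the end it holds O1 in an ion pair, and its own move was not followed.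

Energies next. OrbMol v2 aims to copy ωB97M-V/def2-TZVPD; a small network trained at that level on like steps corrected its electronic energies. The electronic energies include no zero-point energy, and a hydrogen moves in this step. Counting starts at the starting form, with gas-phase electronic energy. The hydride shift costs a climb of 9.2 kcal/mol to the saddle point. The barrier counts from one conformer and arrangement of the partners, and a lower one may exist. The guess for the barrier, 9.0 kcal/mol, was 0.2 kcal/mol too low. The second minimum sits 6.7 kcal/mol above the first, and the guess of 3.0 kcal/mol for end minus start ended up 3.7 kcal/mol too low. The ion pair has a return barrier of 2.5 kcal/mol. One barrier of the step, forward or back, is near the method's error.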